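`c1csc([C:7]#[CH:4])c1.C[B:9](C)[Cl:1]`

Note to self: reading the groups at the reacting atoms first. C7, the inner alkyne carbon, carries a thiophene ring, attached through the ring carbon next to sulfur, and C4, the outer alkyne carbon, carries one hydrogen. In the other molecule, B9 carries two methyl groups and Cl1. The step as drawn: `c1csc([C:7]#[CH:4])c1.C[B:9](C)[Cl:1]>>C[B:9](C)/[C:7](c1cccs1)=[CH:4]\[Cl:1]`. The step drawn here, read from left to right, is a haloboration of an alkyne, boron and the halogen adding to one side over four centres.

On the left stand two molecules. One is ethynylthiophene, `[CH:4]#[C:7]c1cccs1`, a terminal alkyne on a five-membered ring of four carbons and one sulfur. The other is chlorodimethylborane, `CB(C)Cl`. On the right stands one molecule, `C[B:9](C)/[C:7](=[CH:4]\[Cl:1])c1cccs1`, an alkene with a dimethylboryl group and the thiophene ring on C7, and chlorine and hydrogen on C4.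

Two bonds are new on the product side. C7-B9 forms, joining boron to the inner alkyne carbon. C4-Cl1 forms, placing chlorine on the outer one. One bond is gone: B9-Cl1 breaks, and the chlorine ends on carbon. C7-C4, a triple bond on the left, drops to a double bond. The four centres are C7, C4, Cl1 and B9. The product as drawn has B9 and Cl1 cis across C7-C4, with the thiophene ring cis to the hydrogen on C4.

The level is B3LYP-D3(BJ)/def2-SVP in the gas phase, for geometries and harmonic frequencies too; each reaction energy is the difference between the separate, relaxed molecules of the two sides: what the product side has, less what the reactant side has; the class is one in which two molecules become one; free energies are for ideal gases at 298.15 K, each species at 1 atm. The correction of this step is +13.7 kcal/mol: its reaction energy is -13.7 kcal/mol in electronic energy and 0.0 kcal/mol in free energy. Two molecules end as one, so free motion has turned into vibration: the entropy term alone comes to +11.7 kcal/mol; zero-point energy and thermal enthalpy make up the other +2.0 kcal/mol of the correction. Whatever the class, over 22,021 computed steps in which two molecules become one, the largest with 28 non-hydrogen atoms, the median of the corrections is +18.1 kcal/mol and four in five fall between +16.1 kcal/mol and +19.7 kcal/mol; a step of an unknown class can go by this: add 18.1 kcal/mol to its electronic reaction energy, give or take 2.0 kcal/mol. The margin is too narrow for some kinds of joining, though, whose correction is only about 15 kcal/mol. In this one class 62 steps are counted: median correction +13.7 kcal/mol, four fifths of them between +12.6 kcal/mol and +14.6 kcal/mol; this step's own correction lies inside that range. To estimate the reaction energy in free energy of a further step of this class, add 13.7 kcal/mol to its electronic reaction energy and allow 1.1 kcal/mol, that range's farthest reach from its median; both margins are on the correction between the two kinds of energy, neither on the level's own error. The coarser rule, worked on this step, gives 4.4 kcal/mol where the calculation has 0.0 kcal/mol: 4.4 kcal/mol apart, outside the coarser rule's margin of 2.0 kcal/mol. With the class's median, -13.7 kcal/mol plus 13.7 kcal/mol, the estimate for this step, 0.0 kcal/mol, meets the computed value to the tenth; the nearer estimate is the class's.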